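`c1c(OC(N(C[CH:5]=[CH2:9])c2[c:7]cc(cc2)C(F)(F)F)=O)c(ccc1C(C)C)C`

Take the bonds C5-C7 and C9-C5 in this drawing: `c1c(OC(N(C[CH:5]=[CH2:9])c2[c:7]cc(cc2)C(F)(F)F)=O)c(ccc1C(C)C)C>>Cc1ccc(C(C)C)cc1OC(=O)N1C[C@@H:5]([CH2:9])[c:7]2c1ccc(c2)C(F)(F)F`. Which one has to be made? C5-C7 forms, a new bond between the ring carbon C7 and the allyl carbon C5. And C9-C5? It drops to a single bond, and no bond is drawn as breaking. What happens here is a closure of a five-membered ring by an aryl radical on an allyl group.

What sits around these atoms? In the reactant C7 carries the unpaired electron, right beside the ring carbon that holds the nitrogen. The same benzene ring bears a trifluoromethyl group para to that nitrogen. The nitrogen also bears a carbonyl group, from which a single-bonded oxygen leads to a second benzene ring with methyl and isopropyl groups. A methylene group links the nitrogen to C5. C9 is the methylene end of the allyl group, and in the product C9 carries the unpaired electron.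

So how long is the forming bond at the saddle point? The computed structure shows C5-C7 at 2.34 Å in the transition state, against C5-C7 at 1.52 Å at the path's product end. And what of C9-C5? Set three pictures side by side: C9-C5 at 1.32 Å at the reactant end, C9-C5 at 1.34 Å at the transition state, and C9-C5 at 1.48 Å at the product end.

How high is the climb? For the energies, barriers start from the path's first minimum, as gas-phase free energy (298 K, 1 atm, low modes after Grimme). A neural network potential named OrbMol v2 gave energies and structures. The calculation gives this step a barrier of 2.3 kcal/mol. Where does the step finish? The closure comes with a reaction energy that comes to -36.5 kcal/mol from the first minimum to the last. The barrier is that of a single initial conformer. The potential was built to copy ωB97M-V in def2-TZVPD.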